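Start with the bonds at stake in `O=[C:5]=[CH:6]Br.COC(=O)OC[CH:9]=[O:1]>>COC(=O)OC[C@@H:9]1[C@H:6](Br)[C:5](=O)[O:1]1`: C6-C9 and C5-O1 have to be made, and C6-C5 and C9-O1 each drop to a single bond. As drawn, from left to right, this step is a [2+2] cycloaddition of a ketene with a carbonyl compound to a beta-lactone. No atom leaves in this step: every atom of the two molecules ends up in the one product, and the two bonds that lose their double-bond character stay in place as single bonds.

The ketene `O=[C:5]=[CH:6]Br` is bromoketene. C5 is its middle carbon, double-bonded on one side to an unlabelled oxygen and on the other to C6. C6 is the end carbon, and it carries the bromine and one hydrogen.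

The aldehyde `COC(=O)OC[CH:9]=[O:1]` brings the other pair of reacting atoms. C9 is its carbonyl carbon, double-bonded to O1, and it carries one hydrogen and a methylene group. That methylene leads through an oxygen to a methyl carbonate group, whose own carbonyl stands between two oxygens, the outer one bearing a methyl group. None of the bonds in this side chain change as drawn.

The pairing is carbon to carbon at one end, C6 to C9, and carbon to oxygen at the other, C5 to O1. In the product `COC(=O)OC[C@H:9]1[O:1][C:5](=O)[C@H:6]1Br` a four-membered ring closes through C9, C6, C5 and O1. C5 is now a ring carbonyl carbon bearing O1, C6 keeps its bromine and hydrogen, and C9 keeps its hydrogen and the carbonate side chain. Both C6 and C9 are stereocentres as drawn.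

Both barriers are electronic energies in the gas phase, counted from the separated molecules, on geometries from B3LYP-D3(BJ)/def2-SVP. Between B3LYP/def2-SVP and B3LYP-D3(BJ)/def2-SVP this step's barrier moves by -7.6 kcal/mol: from 22.4 kcal/mol to 14.8 kcal/mol. Among the 357 steps of its class computed alike the median move is -5.8 kcal/mol; between -7.6 kcal/mol and -4.4 kcal/mol lie eight of ten: this step lies at the lower edge of that span. A next step of this class computed alike: its barrier at B3LYP/def2-SVP plus the class's median, give or take 1.8 kcal/mol, is what to expect at B3LYP-D3(BJ)/def2-SVP: it held in eight of ten or more of these steps. Held against this step: the sum, 16.6 kcal/mol, lies 1.8 kcal/mol from the barrier at B3LYP-D3(BJ)/def2-SVP, 14.8 kcal/mol: inside the allowance.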